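Take the reaction as drawn and look at which groups sit on or next to the reacting atoms: `Fc1ccccc1[C:6]#[N+:8][S-:4].COC[C:3]#[CH:1]>>COC[c:3]1[s:4][n:8][c:6](-c2ccccc2F)[cH:1]1`. As drawn, from left to right, this step is a 1,3-dipolar cycloaddition of a nitrile sulfide to an alkyne.

What do you see in the first molecule, `Fc1ccccc1[C:6]#[N+:8][S-:4]`? A chain of three atoms: C6, N8 and S4. C6 is triple-bonded to N8 and carries a phenyl ring, and that ring has a fluorine on the carbon neighbouring the one attached to C6. N8 bears a formal positive charge. S4, at the other end of the chain, bears a formal negative charge and has no further substituent. The two ends of the chain, then, are C6 and S4.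

And the partner, `[CH:1]#[C:3]COC`? Its triple bond runs between C1 and C3. C1 is the terminal carbon and carries one hydrogen. C3 carries a methylene group, and that methylene is joined to the oxygen of a methyl ether, which gives C3 a methoxymethyl substituent.

Which atoms meet? The new bond C6-C1 forms at one end of the chain, and the new bond S4-C3 forms at the other. Both molecules stay whole: C6-N8 and C1-C3, each drawn triple on the left, are each drawn as a ring bond on the right.

What do you get? You get `COC[c:3]1[cH:1][c:6](-c2ccccc2F)[n:8][s:4]1`, with a new five-membered ring of S4, N8, C6, C1 and C3. In that ring C6 bears the fluorophenyl group, C3 bears the methoxymethyl group, C1 keeps its hydrogen, and N8 and S4 are neutral as drawn.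

Both barriers are electronic energies in the gas phase, counted from the separated molecules, on geometries from B3LYP-D3(BJ)/def2-SVP. At B3LYP-D3(BJ)/def2-SVP this step's barrier is 5.5 kcal/mol, at ωB97M-V/def2-TZVP 9.1 kcal/mol: a move by +3.6 kcal/mol. Its class, 322 steps computed alike, has a median of +3.9 kcal/mol for that change, with eight of ten from +3.2 kcal/mol to +5.2 kcal/mol: this step lies inside that span. In eight of ten or more of these steps the class's median, added to the barrier at B3LYP-D3(BJ)/def2-SVP, gave the barrier at ωB97M-V/def2-TZVP to within 1.3 kcal/mol: on a next step of the class computed alike allow for that much. On this step itself 5.5 kcal/mol with the median added gives 9.4 kcal/mol, 0.3 kcal/mol from the 9.1 kcal/mol at ωB97M-V/def2-TZVP: within that allowance; without the median added the miss is 3.6 kcal/mol; this step is one of the 322 steps counted.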